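The bonds that change are read from this step: `[Rh+2:3]<-1<-2<-3<-4([O:1]C(C)=[O:5])(<-[cH-]5[cH]4[cH]3[cH]2[cH]15)<-[n:2]1c2nc(cc(c2c(=O)[nH]c1-c1[cH:6]cc(cc1)OC)C)C>>[Rh+2:3]<-1<-2<-3<-45(<-[O:1]=C([OH:5])C)(<-[n:2]6c7c(c(=O)[nH]c6-c6[c:6]5cc(OC)cc6)c(cc(C)n7)C)<-[cH]5[cH]4[cH-]1[cH]3[cH]25`

As drawn, Rh3-C6 and H6-O5 form, and C6-H6 breaks. The drawing shows a metalation of an aromatic carbon by rhodium, with the proton passed to a bound carboxylate. An arrow in the drawing shows a ligand atom that lends electrons to the metal, and neighbouring carbons with arrows are held side-on as one unit. The energies and geometries are those of OrbMol v2 (a neural network potential). In the starting complex Rh3 holds cyclopentadienyl and acetate. At the start C6 is within reach of Rh3, a contact that is not drawn. The complex is a singly charged cation, computed without a counterion. The metal also carries N2, a nitrogen of the pyrimidinone ring, which is fused to a pyridine ring bearing methyl groups. The acetate sits on Rh3 through O1, with O5 as its unattached oxygen. The aryl ring hangs from the carbon next to N2 and bears a methoxy group para to the ring junction and meta to C6. In the end form Rh3, N2, that carbon, the aryl carbon attached to it and C6 make up a five-membered ring, the former H6 sits on O5, and acetic acid stays on Rh3 through O1.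

The forecaster had the drawing, the kind of step and a note on the starting form, and no number. It read a cationic half-sandwich rhodium centre held by N2 and by acetate through O1, with O5 free to reach H6, and it judged the five-membered ring closed by C6 a favourable geometry with little strain. With C6 already touching Rh3, it reasoned, the costly work of bringing the arene to the metal and shifting acetate to a one-point hold was already paid, leaving a proton shuttle from a weakly held arene carbon to the pendant oxygen O5. The cationic metal acidified H6 and the basic oxygen sat close, so it looked for a modest barrier, helped slightly by a plain cyclopentadienyl ring, which left the metal more electrophilic than a permethylated ring, while it gave the methoxy group only a small electronic effect. It pictured a saddle point fairly late in metal-carbon bonding, with the bond from Rh3 to C6 nearly formed and the proton roughly midway but still nearer C6. For the product it weighed a strong rhodium-aryl bond and acetic acid kept on the metal through O1 against the loss of a strong carboxylate-metal bond, and it settled on moderate exothermicity.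

This is one step of the cycle, from a complex treated as formed. The barrier is counted from the form with a free carboxylate arm, not from the chelate. OrbMol v2 was fitted to ωB97M-V/def2-TZVPD, and a small network taught at this level on like steps corrected the electronic energies. The electronic energies contain no zero-point energy, while a hydrogen moves in this step. Values are gas-phase electronic energy, counted from the starting minimum. The profile opens with a climb of 4.0 kcal/mol to the saddle point. The barrier is that of one starting conformer. On the barrier the forecaster said 9.0 kcal/mol, which is 5.0 kcal/mol too high. Counted from the start, the final form is 18.3 kcal/mol lower, and the profile also holds 22.3 kcal/mol for the reverse step. For the end minus the start the guess was -6.0 kcal/mol, 12.3 kcal/mol too high. At the transition state Rh3-C6 stands at 2.24 Å; it is 2.61 Å before the step and 2.03 Å after the step. The forecast of 2.17 Å for Rh3-C6 at the saddle point was 0.07 Å too short. C6-H6 is 1.09 Å before the step and 1.27 Å at the saddle. For C6-H6 at the transition state the forecast came to 1.35 Å, 0.08 Å too long. H6-O5 runs from 1.42 Å in the transition state to 0.98 Å after the step. Rh3-O1 runs from 2.02 Å before the step to 2.07 Å at the saddle and to 2.15 Å after the step. At the saddle point the angle C6-H6-O5 comes to 159°. The angle O1-Rh3-C6 measures 102° at the saddle point. The angle N2-Rh3-C6 runs from 78° in the transition state to 79° after the step.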